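In `C/[C:1](CC#N)=[S+:8]\[O-:6].COC(=O)[CH:4]=[CH2:3]>>COC(=O)[C@H:4]1[O:6][S:8][C@:1](C)(CC#N)[CH2:3]1` a methyl group and a methylene group bearing a cyano group sit on C1, next to S8, and a methoxycarbonyl group sits on C4, whose neighbour in the double bond, C3, is a methylene end.

As drawn, from left to right, this step is a 1,3-dipolar cycloaddition of a sulfine (a thiocarbonyl oxide) to an alkene. This sulfine has two forms, and this step starts from the one with the larger group on carbon across from the oxygen; its barrier and reaction energy count from that form alone.

What are the two molecules? The one on the left is the sulfine: C1 is doubly bonded to S8, S8 carries a formal positive charge, and O6, bonded to S8, carries a formal negative charge. The one on the right is methyl acrylate, with C3 and C4 at its double bond.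

Which bonds change? C1-C3 forms, joining the sulfine carbon to the methylene end, and O6-C4 forms, joining the oxygen to the carbon with the ester group. C1-S8 drops to a single bond, and C3-C4 drops to a single bond.

What does the product look like? C1, C3, C4, O6 and S8 make up a ring of five atoms, and no atom carries a formal charge. C1 and C4 are stereocentres.

What shape has the transition state? It is exo, with the ester's carbonyl group s-cis to the C3-C4 double bond, and its reacting atoms form a ring of five atoms.

The geometries are those optimised in the gas phase, and a solvent model enters by single-point energies on them; as its zero a barrier has the separated molecules; one level serves throughout, B3LYP-D3(BJ)/def2-SVP, and the energies are electronic.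

For this step the calculation gives a barrier of 10.1 kcal/mol in the gas phase and of 11.6 kcal/mol in a conductor-like polarizable continuum model of acetonitrile, and the shift is +1.5 kcal/mol.

Looking at all 492 counted steps of this class, the shift of the barrier has +2.5 kcal/mol as its median and +1.2 kcal/mol to +3.6 kcal/mol as the span of eight in ten; this step belongs to those counted and lies within that span.

Should a further step of the class come up, its barrier in the gas phase plus 2.5 kcal/mol stands for the one in the conductor-like model of acetonitrile; the margin on that is 1.3 kcal/mol, the farthest that the span runs from its median; the margin is on the shift alone, not on how true the continuum model is; with 1.3 kcal/mol of margin on 2.5 kcal/mol, eight cases of ten share the sign of the shift, while its size runs from +1.2 kcal/mol to +3.6 kcal/mol.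

Worked through for this step, 10.1 kcal/mol plus 2.5 kcal/mol equals 12.6 kcal/mol, beside 11.6 kcal/mol computed in the conductor-like model of acetonitrile; the gap, 1.0 kcal/mol, lies inside the margin; without the 2.5 kcal/mol of the rule the gap is 1.5 kcal/mol. A basis as small as def2-SVP describes oxidised sulfur poorly. With the geometries unchanged, a better level, ωB97M-V/def2-TZVP, gives this step a gas-phase barrier of 21.3 kcal/mol.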